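A: How high is the barrier on this gold step?

B: Start from the drawing. `[Au+:3]<-1(<-[C:5](CN[C:6](c2nc(Sc3c(C)n(c4ccccc34)C)ccc2)=[O:4])#[CH:1]1)<-[C:2]1N(c2c(C)cccc2C)C=CN1c1c(C)cccc1C>>[Au:3](/[CH:1]=[C:5]1\C[NH+]=[C:6](c2cccc(n2)Sc2c(C)n(C)c3c2cccc3)[O:4]1)<-[C:2]1N(c2c(C)cccc2C)C=CN1c1c(C)cccc1C`. What happens here is the attack of an amide oxygen on an alkyne bound to gold. In the drawing C5-O4 forms, and Au3-C5 breaks. Both energies and geometries rest on OrbMol v2 (a neural network potential).

A: What sits on the metal?

B: At the start Au3 bears a dixylyl imidazolylidene carbene. The alkyne C1-C5 sits on Au3 as well. An arrow marks a ligand atom that lends electrons to the metal, and neighbouring carbons with arrows are held side-on as one unit. From C5 a methylene and a nitrogen lead to C6, which carries O4 and a pyridine ring, and a sulfur joins that ring to an indole. At the finish O4 and C5 share a ring with C6 and the nitrogen, and gold sits on C1. The whole is a singly charged cation, taken without a counterion.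

A: And the forecast?

B: The forecaster saw the drawing, the kind of step, the method and a note on the starting form, but no number. The forecaster took the carbene as a strong donor, which left gold a competent but not extreme activator. It pictured the alkyne held evenly at first, with gold slipping toward C1 as O4 attacked C5. It reasoned that the short tether and a good nucleophile, an amide oxygen supported by its nitrogen, made the ring closure easy, though the alkyne had to bend and the amide had to rotate. Some stabilisation of the starting form, from the amide contacting the pyridine nitrogen and the indole contacting the cation, pushed its estimate up a little. Forming a carbon-oxygen sigma bond and a strong gold-carbon sigma bond from a pi complex looked favourable, and the ring proton beside the pyridine nitrogen promised a charge-assisted hydrogen bond, so it called the step clearly downhill. For such a step it placed the saddle early to middling, with the new bond still long and gold on its way to C1.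

A: What did the calculation find for the bonds?

B: C5-O4 is 2.14 Å at the top and 1.47 Å at the finish. On C5-O4 in the transition state the forecaster said 2.05 Å, which is 0.09 Å too short. Au3-C5 passes from 2.28 Å at the outset to 2.57 Å at the top and to 2.93 Å at the finish. The guess of 2.55 Å for Au3-C5 at the saddle point was 0.02 Å too short. At the top Au3-C1 measures 2.10 Å; it is 2.25 Å at the outset and 2.04 Å at the finish. At the outset C1-C5 is 1.22 Å, at the top 1.25 Å, at the finish 1.31 Å. At the outset O4-C6 is 1.22 Å, at the top 1.23 Å, at the finish 1.29 Å.

A: And the energies?

B: OrbMol v2 imitates ωB97M-V/def2-TZVPD; a small network taught at that level on like steps corrected its electronic energies.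

A: Where do they start?

B: The zero is the starting form, with gas-phase electronic energy. The calculation shows an 11.5 kcal/mol barrier. One initial conformer lies behind the barrier. On the barrier the forecaster gave 10.0 kcal/mol, which is 1.5 kcal/mol too low.

A: Where does the step end?

B: The step ends 4.6 kcal/mol below its start. The calculation also gives 16.1 kcal/mol for the reverse step. On end minus start the forecaster named -14.0 kcal/mol, which is 9.4 kcal/mol too low.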